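This step makes and breaks bonds at copper, between an aryl iodide and a copper complex: `c1cc(-c2ccc3ncc(-c4ccncc4)n3n2)c[c:4]([I:3])c1.[Cu:2]<-1([N:6]2CCCC2=[O:1])<-[NH](CC[NH:5]1C)C>>[Cu:2]<-1([I:3])(<-[NH](CC[NH:5]1C)C)([c:4]1cccc(-c2ccc3n(c(-c4ccncc4)cn3)n2)c1)[N:6]1C(=[O:1])CCC1`

In the drawing Cu2-C4 and Cu2-I3 form, and C4-I3 breaks. The step is the cleavage of an aryl-halogen bond at a neutral copper complex, an oxidative addition. In the drawing an arrow marks a bond for which the ligand gives both electrons. Behind the energies and geometries stands a neural network potential named OrbMol v2. In the starting complex Cu2 carries dimethylethylenediamine and a deprotonated pyrrolidinone. The pyrrolidinone ring holds N6 next to the carbonyl carbon that bears O1, and H5 sits on a diamine nitrogen that also carries a methyl group. The benzene ring of the aryl iodide holds I3 on C4 and, meta to C4, an imidazopyridazine group that itself bears a pyridine ring. The two drawn molecules form a single complex at the start, and the aryl halide is not yet bound to Cu2 at the start, and its approach is part of the climb. All three points were computed with paired spins, as a singlet.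

The forecaster saw the structures, the type of step, the method and a remark on the start, and no number. The forecaster began with Cu2, an electron-rich centre in which the anionic N6 pushed density into the metal and made it a fair nucleophile, while the diamine added donation without accepting any back. Copper still resisted giving up electrons to the aryl iodide, and the forecaster took the step to be uphill with a substantial barrier. The forecaster judged that the aryl ring offered some help, as the electron-poor bicyclic group lowered the C4-I3 antibonding level a little, though only from a meta position. It reasoned that the weak C4-I3 bond helped as well, iodide being the easiest halide to displace. The saddle was pictured with Cu2 attacking C4 while I3 slid towards the metal, and crowding in the product geometry, along with the loss of the attraction counted in the start minimum, added to the climb. It judged that the product gained real bonds to C4 and I3 but paid for the electrons copper gave up, which pointed to a fairly late saddle. Cu2-C4 was accordingly judged almost formed and C4-I3 clearly stretched.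

OrbMol v2 was fitted to ωB97M-V/def2-TZVPD, and a small network taught at this level on similar steps corrected the electronic energies. The electronic energies hold no zero-point energy. Energies are gas-phase electronic energy, measured from the starting minimum. The step has a barrier of 13.7 kcal/mol. A single conformer and arrangement of the partners was followed, and a lower one may exist. The end lies 7.7 kcal/mol above the start. The bond being cleaved comes first among the distances. C4-I3 is 2.09 Å in the first minimum, 2.41 Å at the saddle point and 3.18 Å in the second minimum. The new bonds to copper follow. Cu2-C4 goes from 2.04 Å in the transition structure to 1.91 Å in the second minimum. Cu2-I3 is 2.53 Å both at the saddle point and in the second minimum. Cu2-N6 is 1.99 Å in the transition structure and 1.91 Å in the second minimum. In the second minimum Cu2 carries N6 and the diamine beside the aryl group and I3. Angles at copper complete the picture of the metal centre. The angle C4-Cu2-I3 moves from 63° in the transition structure to 90° in the second minimum. At the transition state the angle N6-Cu2-C4 is 97°, in the second minimum 82°. Outside the bonds of the metal, one contact links the diamine to the pyrrolidinone. The contact H5···O1 passes from 1.9 Å in the first minimum to 1.8 Å at the saddle and to 1.9 Å in the second minimum.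

The forecast can now be set against these results. The guess of 24.0 kcal/mol for the barrier was 10.3 kcal/mol too high. On end minus start the forecaster gave 10.0 kcal/mol, which is 2.3 kcal/mol too high. Geometric verdicts complete the comparison. On Cu2-C4 in the transition state the forecaster gave 2.00 Å, which is 0.04 Å too short, and the guess for C4-I3 at the transition state, 2.40 Å, came out 0.01 Å too short. Copper holds one nitrogen of the chelating ligand only loosely at the end of this step.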